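Student: How do I get a number for the barrier of this rearrangement from related reactions, and how good is that number?

Tutor: Start with the molecule itself. The reactant is `C/[N:2]=[C:4](\O)[C:5](=[O:6])[NH:3]O`. Read along the chain: a methyl group sits on N2, N2 is double-bonded to C4, and C4 carries a hydroxyl group. C4 is joined to C5, the carbon of the C5-O6 carbonyl, and C5 holds N3, which bears a hydrogen and a hydroxyl group of its own. The product is `C[N:2]([C:4](O)=[C:5]=[O:6])[NH:3]O`. Compare the two drawings atom by atom. N3 has left C5 and now sits on N2. That is one bond made and one bond lost: N3-N2 forms, and N3-C5 breaks. The rest is a reshuffling of the drawn multiple bonds. C4-N2 drops to a single bond, and C5-C4 rises to a double bond, so C5 ends up doubly bonded to both of its neighbours. At the saddle point N3 has to bridge from C5 to N2 across C4, so N3, C5, C4 and N2 make a ring of four atoms, while O6 lies outside that ring.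

How high is the climb for such a shift? A word on conventions: what follows is electronic energy at ωB97M-V/def2-TZVP on geometries from B3LYP-D3(BJ)/def2-SVP in the gas phase wherever nothing else is named, with each barrier counted from the minimum at the reactant end of the path. For this molecule the computed path has a 99.6 kcal/mol barrier in electronic energy above the minimum at the reactant end of the path at ωB97M-V/def2-TZVP//B3LYP-D3(BJ)/def2-SVP in the gas phase. Where does the product lie? The same path ends with a reaction energy of 63.1 kcal/mol in electronic energy between the minima at the two ends of the path at ωB97M-V/def2-TZVP//B3LYP-D3(BJ)/def2-SVP in the gas phase.

Now your real question: what number is available when nothing has been computed for the molecule itself? For that you turn to relatives.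

What makes these reactions one class: N3-N2 forms, N3-C5 breaks, and C5-C4 and C5-O6 and C4-N2 change their bond order; one reactant molecule; the RGD1 data set, computed anew at B3LYP-D3(BJ)/def2-SVP. Nothing else is shared by rule. The numbers of the class are counted over 43 of the reactions of this class from the RGD1 data set that we have computed anew, each with a path of our own that joins its two ends.

The anchor is a median barrier of the class of 86.4 kcal/mol in electronic energy above the minimum at the reactant end of the path. How wide is the spread around it? The count over these relatives has a 10th-percentile barrier of the class of 71.1 kcal/mol and a 90th-percentile barrier of the class of 97.6 kcal/mol.

How did that approach do for our molecule? Here the class card's estimate of 86.3 kcal/mol for the barrier in electronic energy above the minimum at the reactant end of the path at ωB97M-V/def2-TZVP//B3LYP-D3(BJ)/def2-SVP in the gas phase, made without this reaction, came out 13.3 kcal/mol too low. What does the same procedure miss by elsewhere? Tested on its own members, it shows a mean absolute error of 9.7 kcal/mol for the card's own estimate of the barrier in electronic energy (the median of the other members), each member left out in turn.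

The same game can be played with the geometry of the saddle point. Across the relatives one finds a median N3-N2 length of 1.81 Å at the transition states of the class and a median N3-C5 length of 1.57 Å. What does our own saddle point look like? Its optimised structure has N3-N2 at 1.76 Å and N3-C5 at 1.56 Å at the transition state. For the forming bond, the class card's estimate of 1.81 Å for N3-N2 at the transition state, made without this reaction, came out 0.05 Å too long. For the breaking bond, the class card's estimate of 1.57 Å for N3-C5 at the transition state, made without this reaction, came out 0.01 Å too long.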